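Which way round does this aldehyde add across the trifluoromethyl diene, and how do the possible paths compare?

Let us begin with what the drawings show, before any calculation. The diene is `FC(F)(F)/[CH:5]=[CH:4]/[CH:3]=[CH2:1]`. Its terminus C1 is a methylene end, while the opposite terminus C5 carries the trifluoromethyl group. Between them lie C3 and C4, each with one hydrogen. The aldehyde is `c1cncc(C[CH:8]=[O:7])c1`. Its carbonyl joins C8 to O7, and C8 also carries one hydrogen and a methylene arm that ends in a pyridine ring.

Each end of the diene must pick up one end of the carbonyl, and that is the fork. On the meta connection, drawn as `FC(F)(F)/[CH:5]=[CH:4]/[CH:3]=[CH2:1].c1cncc(C[CH:8]=[O:7])c1>>FC(F)(F)[C@H:5]1[CH:4]=[CH:3][CH2:1][C@H:8](Cc2cccnc2)[O:7]1`, C1-C8 and C5-O7 form. On the ortho connection, drawn as `FC(F)(F)/[CH:5]=[CH:4]/[CH:3]=[CH2:1].c1cncc(C[CH:8]=[O:7])c1>>FC(F)(F)[C@H:5]1[CH:4]=[CH:3][CH2:1][O:7][C@H:8]1Cc1cccnc1`, C5-C8 and C1-O7 form. There C5 and C8, the two carbons that bear groups, end up bonded to each other. Both products hold a six-membered ring with one oxygen in it. In both connections C3-C4 rises to a double bond, and C1-C3, C4-C5 and C8-O7 each drop to a single bond. Each connection comes in an exo and an endo form, which makes four paths.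

From the structures alone, one would expect the trifluoromethyl group to decide the matter. The forecaster reasoned that this group would leave the diene electron poor, and that the lone pair on O7 would be the donating site. The forecaster thought that C1 would be the electrophilic position, and that O7 should therefore bond there. The forecaster judged that O7 on C5 would be a mismatch, and that both meta paths should lie above both ortho paths. The forecaster argued that the arm on C8 would be too flexible to reward the endo form. The forecaster expected that the exo form would keep this arm clear of the diene, and that exo should lie slightly below endo within each connection.

For the numbers, energies are given in electronic energy at ωB97M-V/def2-TZVP//B3LYP-D3(BJ)/def2-SVP in the gas phase and a barrier is counted from the separated molecules, unless something else is named. The blind forecast that the barriers would rise in the order the exo ortho path, the endo ortho path, the exo meta path and the endo meta path does not hold: in rising order of the barrier in electronic energy above the separated molecules at ωB97M-V/def2-TZVP//B3LYP-D3(BJ)/def2-SVP in the gas phase: the endo ortho path, 22.4 kcal/mol; the exo ortho path, 24.3 kcal/mol, and the endo meta path, 24.4 kcal/mol, and the exo meta path, 25.3 kcal/mol, about the same.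

Now follow the paths to their transition states. In each one the reacting atoms form a ring of six atoms. To say how far a new bond has come, by bond order is meant the Wiberg bond order in the IAO basis, at B3LYP-D3(BJ)/def2-SVP.

Start with 2.05 Å for C1-C8 and 2.02 Å for C5-O7 at the transition state of the exo meta path. Along these bonds, C1-C8 has covered 48% of the way to its product bond order, and C5-O7 has covered 37% of the way to its product bond order.

Moving to the ortho connection, the exo form has 2.14 Å for C5-C8 and 1.97 Å for C1-O7 at the transition state of the exo ortho path. In this structure, C5-C8 has covered 43% of the way to its product bond order, and C1-O7 has covered 40% of the way to its product bond order.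

The endo form of that connection has 2.08 Å for C5-C8 and 1.99 Å for C1-O7 at the transition state of the endo ortho path. Here C5-C8 has covered 47% of the way to its product bond order, and C1-O7 has covered 39% of the way to its product bond order.

Back on the meta connection, the endo form has 2.00 Å for C1-C8 and 2.05 Å for C5-O7 at the transition state of the endo meta path. For this pair, C1-C8 has covered 51% of the way to its product bond order, and C5-O7 has covered 35% of the way to its product bond order.

The transition state is central in all four paths.

Now set the two ortho paths beside each other. The endo ortho path is favoured over the exo ortho path, of the paths computed, and the barrier in electronic energy above the separated molecules at ωB97M-V/def2-TZVP//B3LYP-D3(BJ)/def2-SVP in the gas phase of the exo ortho path lies 1.9 kcal/mol above that of the endo ortho path. Set against the meta connection, the barrier in electronic energy above the separated molecules at ωB97M-V/def2-TZVP//B3LYP-D3(BJ)/def2-SVP in the gas phase of the endo ortho path lies 2.0 kcal/mol below that of the endo meta path, and the barrier in electronic energy above the separated molecules at ωB97M-V/def2-TZVP//B3LYP-D3(BJ)/def2-SVP in the gas phase of the endo ortho path lies 2.9 kcal/mol below that of the exo meta path. Across the four paths the calculation spans a range of 2.9 kcal/mol between the lowest and the highest value of the barrier in electronic energy above the separated molecules at ωB97M-V/def2-TZVP//B3LYP-D3(BJ)/def2-SVP in the gas phase in the series.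

What of the products themselves? In rising order of the reaction energy in electronic energy between the separate, relaxed molecules of the two sides at ωB97M-V/def2-TZVP//B3LYP-D3(BJ)/def2-SVP in the gas phase: the exo meta path, -29.7 kcal/mol, and the endo meta path, -29.6 kcal/mol, and the exo ortho path, -29.4 kcal/mol, about the same; the endo ortho path, -28.2 kcal/mol.

One last look at the energies of the geometry step itself gives a barrier on the endo ortho path of 15.2 kcal/mol in electronic energy above the separated molecules at B3LYP-D3(BJ)/def2-SVP in the gas phase. Beside it stands a barrier on the exo ortho path of 17.1 kcal/mol in electronic energy above the separated molecules at B3LYP-D3(BJ)/def2-SVP in the gas phase. Alongside these come a barrier on the endo meta path of 17.5 kcal/mol in electronic energy above the separated molecules at B3LYP-D3(BJ)/def2-SVP in the gas phase and a barrier on the exo meta path of 18.9 kcal/mol in electronic energy above the separated molecules at B3LYP-D3(BJ)/def2-SVP in the gas phase.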